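`N/[N:4]=[C:9](\O)[CH2:5][C:6](N)=O`

Look at the ring in which the bonds change: at the saddle point the reacting atoms N4, C9, C5 and C6 form a ring of four atoms. Keep that ring in mind while you read the structures.

The reactant is `N/[N:4]=[C:9](\O)[CH2:5][C:6](N)=O`. N4 is doubly bonded to C9, C9 carries a hydroxyl group and the methylene carbon C5, and C5 carries the amide carbon C6. The product is `N[N:4]([C:6](N)=O)[C:9](O)=[CH2:5]`. What has happened to the amide group? It has left carbon and arrived on nitrogen. N4-C6 forms. C6-C5 breaks. Around these two bonds the drawing is adjusted: C9-C5 rises to a double bond, and N4-C9 drops to a single bond. The carbon-oxygen double bond on C6, its amino group, and the amino group on N4 are drawn the same on both sides of the arrow.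

Now you need an energy, and an energy needs a convention: what follows is electronic energy at B3LYP-D3(BJ)/def2-SVP in the gas phase wherever nothing else is named, with each barrier counted from the minimum at the reactant end of the path. The saddle point and the minima on both sides of it were optimised at B3LYP-D3(BJ)/def2-SVP; each other level is a single point on those geometries.

Here are the questions for you. How high is the barrier for moving the amide group across this ring? What does the dispersion term do to that number? And what does the step to the third level do to it?

Take the shifts before the barriers. For the dispersion term, the calculation finds that at B3LYP-D3(BJ)/def2-SVP, in electronic energy, the D3(BJ) dispersion term moves the barrier, counted from the minimum at the reactant end of the path, by 0.3 kcal/mol, which counts as about the same. Then comes the third level, where in electronic energy in the gas phase, the change from B3LYP-D3(BJ)/def2-SVP to ωB97M-V/def2-TZVP//B3LYP-D3(BJ)/def2-SVP moves the barrier, counted from the minimum at the reactant end of the path, by 0.5 kcal/mol, which counts as about the same.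

What are the barriers themselves? Write them down in one line, each beside the name of its level: on the geometries optimised at B3LYP-D3(BJ)/def2-SVP, the saddle point's and those of the minima on both sides, the barrier in electronic energy above the minimum at the reactant end of the path in the gas phase comes to 59.1 kcal/mol at B3LYP-D3(BJ)/def2-SVP, 59.4 kcal/mol at B3LYP/def2-SVP and 58.6 kcal/mol at ωB97M-V/def2-TZVP.

One thing is left, the energy between the two ends of the path. At the geometry's own level the computed result is a reaction energy of 7.0 kcal/mol in electronic energy between the minima at the two ends of the path at B3LYP-D3(BJ)/def2-SVP in the gas phase. With the dispersion term left out you get a reaction energy of 7.9 kcal/mol in electronic energy between the minima at the two ends of the path at B3LYP/def2-SVP//B3LYP-D3(BJ)/def2-SVP in the gas phase. And at the third level the step has a reaction energy of 9.3 kcal/mol in electronic energy between the minima at the two ends of the path at ωB97M-V/def2-TZVP//B3LYP-D3(BJ)/def2-SVP in the gas phase.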